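Two bonds are at stake in `C[Si](C)(C)OC/[CH:2]=[O+:6]/[BH3-:3]>>C[Si](C)(C)OC[CH2:2][O:6][BH2:3]`: H3-C2 has to be made and B3-H3 has to be broken. As drawn, from left to right, this step is a hydride shift from boron to carbon in the Lewis adduct of a borane and a carbonyl compound. The reactant is one neutral molecule with two formal charges on neighbouring atoms: plus on O6, minus on B3. Its carbonyl part is an aldehyde: C2 carries one hydrogen of its own, a double bond to O6 and a methylene group. That methylene carbon is bonded to an ether oxygen, and that oxygen to a silicon atom with three methyl groups, so the chain ends in a trimethylsilyl ether. O6 has two neighbours, C2 and B3, and bears no hydrogen. B3 has four neighbours: O6 and three hydrogens, one of them H3. B3 and C2 are both bonded to O6 and not to each other, so H3 has to cross from boron to carbon past that oxygen. Everything takes place within this one molecule. The other two hydrogens on boron and the hydrogen on C2 stay where they are, and the methylene group and the silyl ether take part in no bond change. C2-O6 drops to a single bond. Boron and oxygen are joined by a single line on both sides of the arrow. In the product C2 is a methylene carbon with the former H3 as its new hydrogen, and B3 is a neutral boron bearing two hydrogens, with neutral O6 between it and C2. The chain is open on both sides of the arrow. On geometries from B3LYP-D3(BJ)/def2-SVP throughout: electronic energies in the gas phase, with barriers from the reactant at its lowest located minimum. 16.0 kcal/mol at B3LYP-D3(BJ)/def2-SVP, 14.4 kcal/mol at B3LYP-D3(BJ)/def2-TZVP: this step's barrier moves by -1.6 kcal/mol between the two. Of its class 120 steps are computed alike: for them that move has a median of -0.8 kcal/mol, and eight of ten lie between -1.4 kcal/mol and -0.3 kcal/mol: this step lies under the lower end of that span. Add the class's median to a barrier at B3LYP-D3(BJ)/def2-SVP: in eight of ten or more of these steps the sum lay within 0.6 kcal/mol of the barrier at B3LYP-D3(BJ)/def2-TZVP; on a next step of the class allow for as much. On this step itself 16.0 kcal/mol with the median added gives 15.2 kcal/mol, 0.8 kcal/mol from the 14.4 kcal/mol at B3LYP-D3(BJ)/def2-TZVP: outside that allowance; with nothing added the two barriers lie 1.6 kcal/mol apart; this step is itself among the 120 steps counted.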